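Which bonds change in the step `C[CH2:8]/[CH:9]=[N:5]\[C:7](N)=[CH2:3]>>C[CH2:8][CH2:3][C:7](N)=[N+:5]=[CH-:9]`, and how high is its barrier? As drawn, C9 carries one hydrogen and an ethyl group, attached through its methylene carbon C8, and C7 carries an amino group. In this step a carbon-carbon bond forms, a carbon-carbon bond breaks, a carbon-nitrogen single bond becomes a double bond and a carbon-carbon double bond becomes a single bond; the steps of its class, steps that start from one molecule, taken from a public data set and computed anew, all share this pattern of bonds between the same elements. The sorting looks at the changing bonds and at which of them share an atom, at nothing beyond in the molecule; the members hold up to 9 non-hydrogen atoms. The reactant is one open-chain molecule with a backbone of four heavy atoms: a double bond joins C9 to N5, a single bond joins N5 to C7, and a double bond joins C7 to C3. C3 is the methylene end of this backbone and bears two hydrogens. C8-C9 breaks and C8-C3 forms: the ethyl group stands on C9 in the reactant and on C3 in the product, and N5 and C7 lie between these two carbons. C7-C3 drops to a single bond, and C7-N5 rises to a double bond. New in the product is a propyl chain on C7, made up of C3, C8 and the methyl carbon. N5 now bears a formal positive charge and has double bonds to both C7 and C9, and C9, the terminal atom, bears one hydrogen and a formal negative charge. In this class one molecule passes through the saddle point; its barriers here are measured from the minimum at the reactant end of the path, at B3LYP-D3(BJ)/def2-SVP, on that level's own geometries and harmonic frequencies, the gas ideal at 1 atm, 298.15 K. A Gibbs free energy of activation adds to the electronic barrier the changes in zero-point energy, thermal enthalpy and, times minus the temperature, entropy. For this step the calculation gives 86.0 kcal/mol in electronic energy and 84.0 kcal/mol in free energy: its correction is -2.0 kcal/mol. Four in five of 36 counted steps of the class show a correction from -3.8 kcal/mol to -0.8 kcal/mol, median -2.3 kcal/mol; this step's correction lies inside that range. To estimate a further step of this class, take 2.3 kcal/mol off its electronic barrier and expect to be within 1.5 kcal/mol, as for at least four in five counted steps. What the median correction gives here, 83.7 kcal/mol, misses the computed 84.0 kcal/mol by 0.3 kcal/mol: inside the margin.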